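Start with the ring of atoms in which the bonds change, and read it off the reaction `C=CC[N+:1](=[CH2:8])[O-:5].COC[CH:6]=[CH2:7]>>C=CC[N:1]1[CH2:8][CH2:7][C@H:6](COC)[O:5]1`. Which atoms belong to it? At the transition state the reacting atoms N1, C8, C7, C6 and O5 form a ring of five atoms, and the shape of that transition state is exo.

Where do those atoms come from? Take the two partners one at a time. In `C=CC[N+:1](=[CH2:8])[O-:5]`, N1 carries a formal positive charge, a double bond to the methylene carbon C8, a single bond to O5 with its formal negative charge, and an allyl group whose own double bond stands outside the labelled atoms. In `[CH2:7]=[CH:6]COC` the double bond joins C6 and C7: C7 is the terminal methylene carbon, and C6 bears the methoxymethyl group. So you hold a unit of three atoms, C8, N1 and O5, and a unit of two atoms, C7 and C6.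

What has to happen at their ends? Look at the product `C=CC[N:1]1[CH2:8][CH2:7][C@H:6](COC)[O:5]1`. There C8 is bonded to C7, and O5 is bonded to C6. So the new bond C8-C7 forms, and the new bond O5-C6 forms. C8-N1 drops to a single bond, and C7-C6 drops to a single bond. N1-O5 is drawn single on both sides, and in the product neither N1 nor O5 carries a formal charge. Notice how the ends pair up: the methylene carbon C8 meets the methylene carbon C7, and O5 meets the carbon with the substituent. C6 now holds hydrogen, O5, C7 and the methoxymethyl group, and it is drawn as a stereocentre with one definite configuration. The allyl group stays on N1, with its double bond as drawn in the reactant.

How high is this step?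

No structure was relaxed in a solvent: each number there rests on single points at the gas-phase geometries and is set against the gas phase; energies are electronic, at B3LYP-D3(BJ)/def2-SVP, the barrier counted from the complex of the two partners; 0.5 kcal/mol or less counts as about the same. The calculation gives this step a barrier of 11.0 kcal/mol in the gas phase. In the conductor-like model acetonitrile raises the barrier by 1.7 kcal/mol and toluene raises it by 0.9 kcal/mol. In SMD acetonitrile raises the barrier by 1.0 kcal/mol and toluene raises it by 0.4 kcal/mol: the second counts as about the same as in the gas phase. For acetonitrile SMD leaves the barrier 0.7 kcal/mol below the conductor-like model's, the larger of the two gaps between the models. Charges are IAO charges. The labelled atoms are N1, O5 and C8 of the reactant with the formal charges and C6 and C7 of the reactant with the methoxymethyl group; at them C8-C7 and O5-C6 form, while C8-N1 and C7-C6 each drop to a single bond. The labelled atoms bear 0.27 e less charge, whatever its sign, at the transition state than at the reactant end of the path. In every 100 steps computed alike whose labelled atoms bear over 0.10 e less charge, signs aside, at the transition state, acetonitrile in the conductor-like model lowers the barrier in 31, raises it in 31 and leaves it about the same in 38: this step belongs to the 31 with the higher barrier; in SMD acetonitrile raises this step's barrier.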